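`C[C@:1]1([N+](=O)[O-])[CH:9]=[CH:5][CH2:4]1`

The bonds to make and break here all lie among C1, C4, C5 and C9, in this reaction: `C[C@:1]1([N+](=O)[O-])[CH:9]=[CH:5][CH2:4]1>>C/[C:1]([N+](=O)[O-])=[CH:9]\[CH:5]=[CH2:4]`. As drawn, from left to right, this step is an electrocyclic ring opening of a cyclobutene. Start with the left side. The reactant is a four-membered carbon ring, and going round it the atoms are C1, C9, C5 and C4. C1 is the busy corner: besides its two ring bonds, to C9 and C4, it carries a methyl group and a nitro group, the latter drawn with a positive nitrogen and a negative oxygen. With four different partners, C1 is a stereocentre, and the drawing fixes its configuration. C9 and C5 are the two ring carbons joined by the double bond, and each has one hydrogen. C4 is a methylene carbon bonded to both C5 and C1. Now the bond count, as a synthetic chemist keeps it. One bond breaks: C1-C4, and the ring is lost with it. No new pair of atoms gets bonded. The other three changes stay between atoms that are already joined: C1-C9 rises to a double bond, C5-C4 rises to a double bond, and C9-C5 drops to a single bond. The product is an open-chain diene. C4 is now a terminal methylene, and C1 is a doubly bonded carbon still holding its methyl and nitro groups, with the stereocentre gone. Across C1-C9, the drawing puts the methyl group on the side of C5 and the nitro group on the side of the hydrogen on C9. Counted from the reactant at its lowest located minimum; in this class one molecule passes through the saddle point; all at B3LYP-D3(BJ)/def2-SVP in the gas phase, the geometries and harmonic frequencies too. The energy that vibrations keep at absolute zero, the zero-point energy, differs between starting point and saddle point: that difference is added. This reaction's barrier: 35.2 kcal/mol in electronic energy, 33.6 kcal/mol with zero-point energy; the correction is -1.6 kcal/mol. 208 reactions of the class are counted: their median correction is -1.8 kcal/mol, and four of five run from -2.1 kcal/mol to -1.6 kcal/mol. For a further reaction of the class: its electronic barrier less 1.8 kcal/mol, margin 0.3 kcal/mol: enough in at least four of five counted reactions. Here: 35.2 kcal/mol less 1.8 kcal/mol leaves 33.4 kcal/mol, against 33.6 kcal/mol computed: 0.2 kcal/mol apart, inside the margin.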